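Notes on this step, for later use. Bonds to track in `C=C/[CH:6]=[N+:8](/C)[CH2-:3].C[C:2]#[CH:9]>>C=C[C@H:6]1[N:8](C)[CH2:3][C:2](C)=[CH:9]1`: C6-C9 and C3-C2 are made, and no bond breaks outright. What gets taken apart is multiple bonding: C6-N8 drops to a single bond and C9-C2 drops to a double bond.

Now the partners, one at a time. `C=C/[CH:6]=[N+:8](\[CH2-:3])C` is an azomethine ylide, a chain of three atoms running C3, N8, C6. N8 carries the positive charge and a methyl group. C3 is a methylene end with the negative charge. C6 carries one hydrogen and a vinyl group, and it is joined to N8 by a double bond. `[CH:9]#[C:2]C` is propyne: C2 bears the methyl group, C9 bears the terminal hydrogen, and the triple bond runs between them.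

The pairing as drawn puts the methylene end C3 on the methyl-bearing C2, and the vinyl-bearing C6 on the hydrogen-bearing C9. One way to do the electron bookkeeping: the negative charge on C3 is spent in C3-C2, one pair of C9-C2 moves into C6-C9, and one pair of C6-N8 ends up as a lone pair on N8. No hydrogen moves, and every atom of both partners stays in the product.

That product is `C=C[C@@H:6]1[CH:9]=[C:2](C)[CH2:3][N:8]1C`, a neutral five-membered ring running N8, C3, C2, C9, C6, with its one ring double bond between C2 and C9. N8 is now a neutral amine nitrogen, bonded to C3, C6 and its methyl group. C6 is a stereocentre, bearing the vinyl group, whose own double bond is drawn intact on both sides. At the saddle point, the reacting atoms form a ring of five atoms.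

How high is that saddle point?

Energies are electronic, at B3LYP-D3(BJ)/def2-SVP; the barrier is counted from the complex of the two partners; each number in a solvent rests on single points at the gas-phase geometries and is set against the gas phase; 0.5 kcal/mol or less counts as about the same.

The calculation gives a barrier of 6.8 kcal/mol in the gas phase for this step.

For acetonitrile, the conductor-like model raises the barrier by 1.0 kcal/mol; SMD raises it by 1.2 kcal/mol.

For toluene, the conductor-like model raises the barrier by 0.6 kcal/mol; SMD raises it by 0.6 kcal/mol.

In the conductor-like model the barrier comes out about the same in acetonitrile and in toluene: 0.4 kcal/mol apart.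

Charges are IAO charges.

The labelled atoms are the five ring atoms as drawn, C6, N8, C3, C2 and C9: at them C6-C9 and C3-C2 form, C6-N8 drops to a single bond and C9-C2 drops to a double bond.

Signs aside, the labelled atoms bear 0.12 e less charge at the transition state than at the reactant end of the path.

Of every 100 steps computed alike whose labelled atoms bear over 0.10 e less charge, signs aside, at the transition state, acetonitrile in the conductor-like model lowers the barrier in 31, leaves it about the same in 36 and raises it in 33: this step is one of the 33 with the higher barrier; in SMD acetonitrile raises this step's barrier.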